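In `C[C:3]1=[C:8](O)C[C@@H:1](O)[C:5]1=O>>C[C:3](=[C:5]=O)[C@@:8]1(O)C[C@H:1]1O` the bond C1-C8 has to be made and the bond C1-C5 has to be broken. A carbon-carbon bond forms, a carbon-carbon bond breaks, a carbon-carbon single bond becomes a double bond and a carbon-carbon double bond becomes a single bond: this pattern the step shares with the other members of its class, steps that start from one molecule, all from two public data sets, all recomputed at one level. Of a structure only the changing bonds, and which of them have an atom in common, decide on membership; 10 non-hydrogen atoms is the largest member's size.

What is the reactant? It is a cyclopentenone, a five-membered ring of carbon atoms that runs from C3 to C8, on to a methylene carbon, to C1, to C5 and back to C3.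

What sits on the reacting atoms? C5 is the ketone carbon. C3 bears a methyl group and is joined to C8 by the double bond of the ring. C8 bears a hydroxyl group, which makes this part of the ring an enol. C1 is a stereocentre with a hydroxyl group and one hydrogen.

Which changes join these atoms? C1-C8 forms between the two carbons on either side of the methylene carbon. C1-C5 breaks and the five-membered ring opens. C5-C3 rises to a double bond, and C8-C3 drops to a single bond. At the saddle point, the reacting atoms C1, C8, C3 and C5 form a ring of four atoms.

What is new in the product? `C[C:3](=[C:5]=O)[C@@:8]1(O)C[C@H:1]1O` is a ketene with a three-membered ring made of C1, C8 and the methylene carbon. C5 now has double bonds to C3 and to its oxygen, and C8 is a stereocentre that carries its hydroxyl group and C3.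

B3LYP-D3(BJ)/def2-SVP for energies, geometries and harmonic frequencies alike, an ideal gas at 298.15 K and 1 atm; in this class one molecule passes through the saddle point, and barriers count from the minimum at the reactant end of the path. To reach a free energy of activation the electronic barrier is corrected for zero-point energy, for thermal enthalpy and, through minus the temperature times its change, for entropy. For this step the calculation gives 73.8 kcal/mol in electronic energy and 71.7 kcal/mol in free energy: its correction is -2.1 kcal/mol. In the 812 steps counted for this class the median correction is -2.1 kcal/mol, four in five from -3.8 kcal/mol to -0.1 kcal/mol; this step's correction lies inside that range. A margin of 2.0 kcal/mol around the electronic barrier less 2.1 kcal/mol took in at least four in five of these steps: keep it for a further step. Checked on this step itself: 71.7 kcal/mol from the rule, 71.7 kcal/mol from the calculation, a distance of 0.0 kcal/mol, inside the margin.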